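`C/[N:9]=[C:5](\[NH2:6])[NH:8][C:2](=O)O`

Three nitrogens sit on C5 in the reactant `C/[N:9]=[C:5](\[NH2:6])[NH:8][C:2](=O)O`: N9 carries a methyl group and is drawn with a double bond to C5, N6 is an unsubstituted amino group, and N8 carries one hydrogen and the carbon C2. That carbon bears a carbonyl oxygen and a hydroxyl group, which makes the molecule a guanidine with a carboxyl group on one nitrogen. N6 and C2 are three bonds apart, through C5 and N8. The reaction as drawn is `C/[N:9]=[C:5](\[NH2:6])[NH:8][C:2](=O)O>>C[N:9]=[C:5]=[NH:8].O=[C:2](O)[NH2:6]`. What changes in this step is this: a carbon-nitrogen bond forms, two carbon-nitrogen bonds break and a carbon-nitrogen single bond becomes a double bond; the class of this step holds steps that start from one molecule, taken from a public data set and computed anew, that share one pattern of such changes with it. Membership goes by the changing bonds and by which of them share an atom, not by what else the molecule bears; the largest member has 10 non-hydrogen atoms.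

The amino nitrogen N6 changes carbons in this step: C5-N6 breaks and C2-N6 forms. N8-C2 breaks as well, which parts the carboxyl carbon from the guanidine skeleton, and one molecule becomes two. At the saddle point C2, N6, C5 and N8 form a four-membered ring, and N9 with its methyl group lies outside it. One product is the methyl carbodiimide `C[N:9]=[C:5]=[NH:8]`: N8-C5 rises to a double bond, and C5 now bears two nitrogens, each through a double bond. The other product is carbamic acid `[NH2:6][C:2](=O)O`, in which the new C2-N6 bond puts the amino group on the carbon that holds the carbonyl oxygen and the hydroxyl group.

The two barriers are taken from the minimum at the reactant end of the path; one level serves throughout, B3LYP-D3(BJ)/def2-SVP, for geometries and harmonic frequencies too; free energies are for an ideal gas at 1 atm, 298.15 K; in this class one molecule passes through the saddle point. A free energy of activation holds more than the electronic barrier: the changes in zero-point energy and thermal enthalpy, and the entropy change times minus the temperature. This step's barrier: 63.2 kcal/mol in electronic energy, 61.1 kcal/mol in free energy; the correction is -2.1 kcal/mol. -1.9 kcal/mol is the median correction over 156 of the class's steps, and -3.6 kcal/mol to -0.6 kcal/mol holds four in five of them; the step told here lies inside that range. The rule to carry over: electronic barrier less 1.9 kcal/mol gives the barrier in free energy, within 1.7 kcal/mol for at least four in five counted steps. 63.2 kcal/mol less 1.9 kcal/mol leaves 61.3 kcal/mol; computed: 61.1 kcal/mol; the gap, 0.2 kcal/mol, lies inside the margin.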